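The groups on the reacting atoms can be read straight off the drawing: `C/[N+:7]([O-:2])=[CH:4]/c1ccc(F)cc1.C/[CH:9]=[CH:6]/C=O>>C[N:7]1[O:2][C@H:6](C=O)[C@@H:9](C)[C@@H:4]1c1ccc(F)cc1`. The step drawn here, read from left to right, is a 1,3-dipolar cycloaddition of a nitrone to an alkene. In the nitrone, N7 carries a methyl group and a double bond to C4, and it bears the formal positive charge; O2, bonded to N7, bears the formal negative charge. C4 carries one hydrogen and a phenyl ring with a fluorine para to the point of attachment. As drawn, that methyl group and that ring stand trans across C4-N7. The alkene is an unsaturated aldehyde: C9 carries a methyl group and one hydrogen, C6 carries a formyl group and one hydrogen, and the methyl and formyl groups stand trans across C9-C6. Two bonds form: C4-C9 joins the aryl-bearing carbon of the nitrone to the methyl-bearing carbon of the alkene, and O2-C6 joins the nitrone oxygen to the carbon with the formyl group. C4-N7 drops to a single bond, and C9-C6 drops to a single bond. The product is a five-membered ring in the order N7, O2, C6, C9, C4, with no formal charge on N7 or O2. C4, C9 and C6 are stereocentres in the product, each drawn with a defined configuration. The transition state in the calculation is exo, with the formyl group as the reference group, and s-cis at that same group. The structures are the gas-phase ones throughout, and a solvent model is laid on them in single-point calculations; one level serves throughout, B3LYP-D3(BJ)/def2-SVP, and the energies are electronic; each barrier stands above the separated molecules. This step has a barrier of 12.0 kcal/mol in the gas phase and one of 14.5 kcal/mol in a conductor-like polarizable continuum model of acetonitrile; the shift with the change of medium is +2.5 kcal/mol. Looking at all 489 counted steps of this class, the median of the shifts is +3.0 kcal/mol, and +1.6 kcal/mol to +4.4 kcal/mol is the span of eight in ten; this step is one of the counted; it lies within that span. Should a further step of the class come up, the estimate of the barrier in the conductor-like model of acetonitrile is the value in the gas phase plus 3.0 kcal/mol, plus or minus 1.4 kcal/mol, the span's greatest distance from the median; that margin is on the change of medium alone. For the step at hand, 12.0 kcal/mol plus 3.0 kcal/mol gives 15.0 kcal/mol; in the conductor-like model of acetonitrile the calculation finds 14.5 kcal/mol; the gap, 0.5 kcal/mol, lies inside the margin; the barrier in the gas phase, left as it is, lies 2.5 kcal/mol from the value computed in the conductor-like model of acetonitrile.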